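`C[C:5](C#N)=[N+:6]=[N-:3].CC[C:4](C)=[S:1]`

The bonds of this step change in a ring of five atoms, C5, N6, N3, C4 and S1: `C[C:5](C#N)=[N+:6]=[N-:3].CC[C:4](C)=[S:1]>>CC[C@@:4]1(C)[N:3]=[N:6][C@:5](C)(C#N)[S:1]1`. As drawn, from left to right, this step is a 1,3-dipolar cycloaddition of a diazo compound to a thiocarbonyl group. C5 carries a methyl group and a cyano group and is double-bonded to N6, which is double-bonded to N3; the drawing puts the formal positive charge on N6 and the formal negative charge on N3. C4 carries a methyl group and an ethyl group and is double-bonded to S1. On the way to the product, C5-S1 forms and N3-C4 forms, and C5-N6 drops to a single bond and S1-C4 drops to a single bond. The ring of the product holds five atoms, with N3 bonded to N6. How high is the saddle point between these structures? Which kind of energy measures it, and from which starting point is it counted? One saddle point can carry several numbers, and each of them is correct.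

Unless the sentence names something else, read every energy as electronic energy at ωB97M-V/def2-TZVP on geometries from B3LYP-D3(BJ)/def2-SVP in the gas phase and every barrier as measured from the separated molecules. On this convention the calculation gives the step a barrier of 7.5 kcal/mol at ωB97M-V/def2-TZVP//B3LYP-D3(BJ)/def2-SVP in the gas phase, in electronic energy, above the separated molecules. What becomes of this number as the kind of energy changes? The series starts with zero-point energy, which gives the step a barrier of 8.5 kcal/mol at ωB97M-V/def2-TZVP//B3LYP-D3(BJ)/def2-SVP in the gas phase, in electronic energy with zero-point energy, above the separated molecules. Enthalpy is the next rung, with a barrier of 7.9 kcal/mol at ωB97M-V/def2-TZVP//B3LYP-D3(BJ)/def2-SVP in the gas phase, in enthalpy, above the separated molecules. Free energy comes next, where the step has a barrier of 22.1 kcal/mol at ωB97M-V/def2-TZVP//B3LYP-D3(BJ)/def2-SVP in the gas phase, in free energy (harmonic, 1 atm), above the separated molecules. The treatment of the low modes is a further choice, and it gives a barrier of 22.3 kcal/mol at ωB97M-V/def2-TZVP//B3LYP-D3(BJ)/def2-SVP in the gas phase, in free energy (low modes after Grimme, 1 atm), above the separated molecules. The standard state of a free energy for dissolved species is the reference concentration at which each species is counted, in place of a reference pressure. With that choice the step has a barrier of 20.2 kcal/mol at ωB97M-V/def2-TZVP//B3LYP-D3(BJ)/def2-SVP in the gas phase, in free energy (harmonic, 1 M), above the separated molecules, and beside it stands a barrier of 20.4 kcal/mol at ωB97M-V/def2-TZVP//B3LYP-D3(BJ)/def2-SVP in the gas phase, in free energy (low modes after Grimme, 1 M), above the separated molecules.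

Every barrier so far starts from the separated molecules. The two partners also form a complex, a minimum at the reactant end of the path, and that minimum is a second starting point. This starting point gives the step a barrier of 11.8 kcal/mol at ωB97M-V/def2-TZVP//B3LYP-D3(BJ)/def2-SVP in the gas phase, in electronic energy, above the complex of the two partners. The matching count for free energy comes to a barrier of 14.0 kcal/mol at ωB97M-V/def2-TZVP//B3LYP-D3(BJ)/def2-SVP in the gas phase, in free energy (low modes after Grimme, 1 atm), above the complex of the two partners. How far apart do the two zeros lie? Counted from the complex of the two partners the barrier in electronic energy at B3LYP-D3(BJ)/def2-SVP in the gas phase is 6.5 kcal/mol higher than counted from the separated molecules. One caution: in a basis of this size each partner borrows the other's basis functions once the two are close, which lowers the complex and the transition state by a few kcal/mol against the separated molecules (basis-set superposition).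

Where does the step lead? The step has a -29.0 kcal/mol reaction energy at ωB97M-V/def2-TZVP//B3LYP-D3(BJ)/def2-SVP in the gas phase, in electronic energy, between the minima at the two ends of the path. The step shows a -20.1 kcal/mol reaction energy at B3LYP-D3(BJ)/def2-SVP in the gas phase, in electronic energy, between the minima at the two ends of the path.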